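How high is the barrier to turning this acetyl group? Begin with the drawing. `o1cc(c2c1cc(Oc1nc3cnccc3s1)cc2)CN1[C@H]2[CH2:1][N:3]([C:6](=[O:5])[CH3:2])[C@@H:4](C1)C2` Find C6, which carries O5 and the methyl C2 and is bonded to N3. That nitrogen belongs to a bridged bicycle, with the bridgehead methine C4 on one hand and the methylene C1 on the other. The other ring nitrogen carries a methylene link to a benzofuran, and an ether oxygen joins that benzofuran to a thiazolopyridine. The moving part is the bond C6-N3. The step is a turn about the carbon-nitrogen bond of a tertiary amide. The acetyl group swings about that bond while the bicycle stays in place. Both geometries and energies were obtained with OrbMol v2, a neural network potential.

A forecaster saw the drawing, the type of step and a note on the start, and no number. It reasoned that the rotation had to break the overlap between the nitrogen lone pair and the carbonyl, and it took a simple tertiary acetamide in the gas phase as its baseline. The small angles at N3 seemed to invite slight pyramidalisation, which weakened resonance in the start and eased the way to a pyramidal saddle, so it trimmed its estimate a little. It judged the distant benzofuran and thiazolopyridine nearly irrelevant, though the neighbouring ring amine might shift the saddle slightly. For the energy change, it saw the methyl C2 leave the methylene C1 for the more crowded bridgehead side, and it concluded that the end would lie a little higher. At the saddle, it reasoned, lost conjugation would stretch C6-N3 almost to a single bond between a carbonyl carbon and an amine nitrogen.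

What did the calculation find? Barriers count from the first minimum, in gas-phase electronic energy. The path climbs an 18.2 kcal/mol barrier. The path began from one starting conformer. For the barrier the guess stood at 14.5 kcal/mol, 3.7 kcal/mol too low. From the far side, the path presents a return barrier of 17.0 kcal/mol.

Where does the path end? Counted from the start, the final form is 1.2 kcal/mol higher. On the end minus the start the forecaster said 0.6 kcal/mol, which is 0.6 kcal/mol too low. The side of O5 is held by C4 in the first minimum and by C1 in the second minimum.

What happens to the axis? C6-N3 measures 1.44 Å at the transition state, against 1.36 Å in the first minimum and 1.36 Å in the second minimum. The guess of 1.45 Å for the axis at the saddle point lay 0.01 Å too long.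

How do the groups on N3 sit during the turn? At the transition state the torsion angle O5-C6-N3-C1 comes to 65°; it is about 165° in the first minimum and about -10° in the second minimum. The dihedral angle O5-C6-N3-C4 moves from about 10° in the first minimum to -58° in the transition state and to about -170° in the second minimum. At the saddle point both groups on N3 lean toward O5, one on each face of the carbonyl plane. The total of the bond angles around N3 moves from 357° through about 335° in the transition state to 358°.

What about the bonds at C6? At the saddle point C6-O5 is 1.20 Å; it is 1.22 Å in the first minimum and 1.22 Å in the second minimum. C6-C2 goes from 1.51 Å through 1.50 Å in the transition structure to 1.51 Å.

Only one of the two paths over the top was calculated. Keep that in mind as you read the barrier. OrbMol v2 approximates ωB97M-V with def2-TZVPD.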